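A: The forecaster could see the drawn structures, the bonds that change, the level, the medium and the question. It could see no number from the calculation. The reactant is `FC(F)(F)[C:6]([CH+][CH:2]=[CH2:7])=[CH2:5]`, an open cation with a chain of five carbons. The product `FC(F)(F)C1=C[CH+]CC1` holds a five-membered ring.

B: Which bonds must change to get from one to the other?

A: C7-C5 forms as the new bond. C7-C2 drops to a single bond, C6-C5 drops to a single bond, and the bond from C6 to the central carbon of the chain rises to a double bond. The trifluoromethyl group sits on C6.

B: Where did the forecaster locate the work of this closure?

A: It reasoned that the work lies in curling the extended chain round on itself and in pyramidalizing the two termini.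

B: And what role did it give the trifluoromethyl group on C6?

A: The forecaster expected that group to burden reactant and product alike. It reasoned that the net effect on the climb would be slight.

B: What starting point did that estimate take?

A: Counted from the extended form of the open cation, the barrier should include the cost of reaching the curled form plus the cost of the closure itself.

B: And the look of the saddle point?

A: The forecaster reasoned that the step should run strongly downhill because a full bond is gained. It expected the saddle point to come early on those grounds. It also expected the closing bond to be still long when the pi system begins to rotate.

B: Now the calculation. How far apart do the two closing carbons stand?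

A: The calculation has C7-C5 at 1.53 Å at the product end of the path and C7-C5 at 2.32 Å at the transition state. The forecast of 2.20 Å for C7-C5 was 0.12 Å too short, which counts as a hit.

B: How far have the bonds come at that point?

A: By bond order is meant the Wiberg bond order in the IAO basis, by charge the IAO charge, at B3LYP-D3(BJ)/def2-SVP. The optimised saddle point carries a C7-C5 bond order of 0.33 at the transition state, a C7-C2 bond order of 1.48 and a C6-C5 bond order of 1.46. C7-C5 has covered 26% of the way to its product bond order. Along the path the bonds change in one stage. On the look of the saddle point, the blind forecast that the transition state would be early holds: the transition state is early.

B: What do the charges on the two termini do?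

A: The calculation places -0.09 e on C7 at the reactant end of the path, then -0.14 e on C7 at the transition state. At the other terminus it places -0.11 e on C5 at the reactant end of the path, then -0.14 e on C5 at the transition state.

B: Let us turn to energies. What does the whole step come to?

A: What follows is electronic energy with zero-point energy at B3LYP-D3(BJ)/def2-TZVP on geometries from B3LYP-D3(BJ)/def2-SVP in the gas phase wherever nothing else is named, with each barrier counted from the reactant at its lowest located minimum. The step comes to a -14.2 kcal/mol reaction energy in electronic energy with zero-point energy between the separate, relaxed molecules of the two sides at B3LYP-D3(BJ)/def2-TZVP//B3LYP-D3(BJ)/def2-SVP in the gas phase.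

B: What does a solvent model do to the climb?

A: Going from the gas phase to the SMD (solvation model based on density) continuum model of toluene at B3LYP-D3(BJ)/def2-SVP, in electronic energy, lowers the barrier, counted from the reactant at its lowest located minimum, by 1.9 kcal/mol. Going from the gas phase to the SMD (solvation model based on density) continuum model of acetonitrile at B3LYP-D3(BJ)/def2-SVP, in electronic energy, lowers the barrier, counted from the reactant at its lowest located minimum, by 3.0 kcal/mol.

B: And how high is the climb itself across the levels?

A: With the saddle point and the minima on both sides kept as optimised at B3LYP-D3(BJ)/def2-SVP, the barrier in electronic energy with zero-point energy above the reactant at its lowest located minimum in the gas phase comes to 12.6 kcal/mol at B3LYP-D3(BJ)/def2-SVP, 12.5 kcal/mol at B3LYP-D3(BJ)/6-31G(d), 10.6 kcal/mol at ωB97M-V/def2-TZVP, 11.9 kcal/mol at ωB97X-D/def2-SVP and 12.3 kcal/mol at B3LYP-D3(BJ)/def2-TZVP. The blind forecast of 17.0 kcal/mol for the barrier in electronic energy with zero-point energy above the reactant at its lowest located minimum at B3LYP-D3(BJ)/def2-TZVP//B3LYP-D3(BJ)/def2-SVP in the gas phase was 4.7 kcal/mol too high.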